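`CC(C)/[CH:2]=[S+:6]/[O-:5].C[C:7](C(F)F)=[CH2:8]`

We start at C7, the one position that varies: it carries a difluoromethyl, a cyclopropyl, an oxazol-2-yl or a trifluoromethyl group, and the rest of the two reactants stays the same from member to member. Let us write one member out in full, the difluoromethyl one: `CC(C)/[CH:2]=[S+:6]/[O-:5].C[C:7](C(F)F)=[CH2:8]>>CC(C)[C@@H:2]1[S:6][O:5][C@:7](C)(C(F)F)[CH2:8]1`. The other three alkenes are `C=C(C)C1CC1` for cyclopropyl, `C=C(C)c1ncco1` for oxazol-2-yl and `C=C(C)C(F)(F)F` for trifluoromethyl, and each of them meets the same partner, `CC(C)/C=[S+]/[O-]`.

What do all four share? The partner brings a chain of three atoms, C2, S6 and O5, with a double bond between C2 and S6, a positive formal charge on S6 and a negative one on O5. An isopropyl group sits on C2 throughout. The alkene brings two carbons, C7 and C8, and C8 is a methylene end. Two new bonds form, C2-C8 and O5-C7. Each carbon of the double bond picks up one end of the chain, so a ring closes. C2-S6 drops to a single bond, and C8-C7 drops to a single bond as well. At the transition state the reacting atoms form a ring of five atoms, and the product keeps that ring, with C2, S6, O5, C7 and C8 around it.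

Now, where does the varied group stand relative to all this? It sits directly on C7, beside a methyl group, on the alkene carbon that takes up O5. C8, the carbon that takes up C2, carries two hydrogens and no group. As drawn, the four members fall into two pairs. In the difluoromethyl and trifluoromethyl members, C7 is bonded to a saturated carbon bearing fluorine, two fluorines in one case and three in the other. In the cyclopropyl and oxazol-2-yl members, C7 is bonded to a ring atom: a carbon of a three-membered carbon ring in one case, and in the other the carbon between nitrogen and oxygen in a five-membered ring.

That leaves us two open questions on the board. How high is the climb for each member? And when we set the members side by side, which other quantity changes along with that climb?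

We need a convention for the energies: barriers are counted from the separated molecules; unless something else is named they are given in electronic energy, in the gas phase, at ωB97M-V/def2-TZVP//B3LYP-D3(BJ)/def2-SVP. For the four ring closures, in rising order of the barrier in electronic energy above the separated molecules at ωB97M-V/def2-TZVP//B3LYP-D3(BJ)/def2-SVP in the gas phase: the oxazol-2-yl member, 13.1 kcal/mol; the cyclopropyl member, 16.3 kcal/mol, and the difluoromethyl member, 16.9 kcal/mol, about the same; the trifluoromethyl member, 18.2 kcal/mol. Across the group we have a range of 5.1 kcal/mol between the lowest and the highest value of the barrier in electronic energy above the separated molecules at ωB97M-V/def2-TZVP//B3LYP-D3(BJ)/def2-SVP in the gas phase in the series.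

Now the other end of the step. Where does each product lie against its separated molecules? In rising order of the reaction energy in electronic energy between the separate, relaxed molecules of the two sides at ωB97M-V/def2-TZVP//B3LYP-D3(BJ)/def2-SVP in the gas phase: the cyclopropyl member, -39.0 kcal/mol; the difluoromethyl member, -37.5 kcal/mol, and the trifluoromethyl member, -37.4 kcal/mol, about the same; the oxazol-2-yl member, -33.9 kcal/mol.

Next we look inside the transition state, and for that we need a yardstick for bonds: bond orders are Wiberg bond orders in the IAO basis, at B3LYP-D3(BJ)/def2-SVP. The transition state is early in all four members. How far has each forming bond come there? We take O5-C7 across the members: in rising order of the share of its change in bond order that O5-C7 has made at the transition state: the oxazol-2-yl member, 15%; the cyclopropyl member, 24%, and the difluoromethyl member, 26%, and the trifluoromethyl member, 28%, about the same. And C2-C8, the bond at the methylene end? C2-C8 stands at 40% of its change in bond order at the transition state of the difluoromethyl member, and C2-C8 stands at 41% of its change in bond order at the transition state of the cyclopropyl member. C2-C8 stands at 40% of its change in bond order at the transition state of the trifluoromethyl member. We stay with the oxazol-2-yl member for a moment: C2-C8 stands at 45% of its change in bond order at the transition state of the oxazol-2-yl member, and at the transition state of the oxazol-2-yl member, O5-C7 is less advanced than C2-C8.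

How evenly do the two new bonds change in each member? The calculation finds a synchronicity of 0.80 at the transition state of the difluoromethyl member, and beside it a synchronicity of 0.75 at the transition state of the cyclopropyl member. The other pair of values is a synchronicity of 0.82 at the transition state of the trifluoromethyl member and a synchronicity of 0.49 at the transition state of the oxazol-2-yl member.

One more quantity goes on the board, a plain distance in the optimised structures. How long is the O5-C7 contact at the transition state? In rising order of the length of O5-C7 at the transition state: the trifluoromethyl member, 2.23 Å, and the difluoromethyl member, 2.25 Å, about the same; the cyclopropyl member, 2.35 Å; the oxazol-2-yl member, 2.57 Å. Does that distance go along with the barrier? Among the four members, in every pair that differs in both, the lower barrier in electronic energy above the separated molecules at ωB97M-V/def2-TZVP//B3LYP-D3(BJ)/def2-SVP in the gas phase goes with the longer O5-C7 distance at the transition state; in one further pair the barrier differs though that distance does not.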